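We start at the reactant end of the path, with both molecules on the board and every bond as drawn on the left: `COC(=O)[C:8]#[N+:2][N-:1]C.CC(C)[C:7]#[CH:5]>>COC(=O)[c:8]1[n:2][n:1](C)[c:7](C(C)C)[cH:5]1`. As drawn, from left to right, this step is a 1,3-dipolar cycloaddition of a nitrile imine to an alkyne.

Let us read the left side atom by atom. In the nitrile imine `COC(=O)[C:8]#[N+:2][N-:1]C`, N1 carries a methyl group and a formal negative charge. N1 is bonded to N2, which carries a formal positive charge. N2 shares a triple bond with C8, and C8 bears the ester group. That gives us a chain of three atoms, N1, N2 and C8, with the methyl group at one end and the ester group at the other. In the alkyne `CC(C)[C:7]#[CH:5]`, C5 and C7 share a triple bond. C5 carries a hydrogen, and C7 carries the isopropyl group.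

Now the right side. The product `COC(=O)[c:8]1[n:2][n:1](C)[c:7](C(C)C)[cH:5]1` holds a ring of five atoms. Going round it, we meet N1, N2, C8, C5 and C7, and then N1 again. Three of these atoms come from the nitrile imine and two from the alkyne. The methyl group stays on N1, the ester group on C8, the hydrogen on C5 and the isopropyl group on C7. The triple bond between C8 and N2 and the triple bond between C5 and C7 are gone from the drawing, and so are the formal charges on N1 and N2. Two bonds form: C8-C5 and N1-C7. The drawing pairs C8 with C5 and N1 with C7, which places the isopropyl group on the ring carbon bonded to N1.

Two conventions for what comes next. Bond orders are Wiberg bond orders in the IAO basis. Unless the sentence names something else, read every energy as electronic energy at B3LYP-D3(BJ)/def2-SVP in the gas phase and every barrier as measured from the complex of the two partners.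

Now we walk the path, and our eyes stay on C8-C5 and N1-C7. The point at 1% of the stretch of the path in which the bonds change has an electronic energy at B3LYP-D3(BJ)/def2-SVP in the gas phase of 6.5 kcal/mol above the complex of the two partners, with 2.52 Å for C8-C5 (bond order 0.08), 2.75 Å for N1-C7 (0.05).

How high is the barrier on this path? The calculation gives a barrier that comes to 8.4 kcal/mol in electronic energy above the complex of the two partners at B3LYP-D3(BJ)/def2-SVP in the gas phase. Right beside it stands a barrier that comes to 11.5 kcal/mol in electronic energy above the complex of the two partners at ωB97M-V/def2-TZVP//B3LYP-D3(BJ)/def2-SVP in the gas phase.

Where does the transition state lie? 16% of the stretch of the path in which the bonds change lies before the transition state. The two forming bonds have made 14% of their change in bond order at the transition state, on average: by that measure (under 40% early, over 60% late) it is early; where it lies on the way, in per cent of the stretch, is another measure.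

Along the path the bonds change in one stage. Do C8-C5 and N1-C7 change together, or one after the other? Along the path C8-C5 changes before N1-C7. C8-C5 has made half of its change by 37% of the stretch of the path in which the bonds change, and N1-C7 has made half of its change by 60% of that stretch.

We put the pen back on C8-C5 and N1-C7. The point at 49% of the stretch of the path in which the bonds change has an electronic energy at B3LYP-D3(BJ)/def2-SVP in the gas phase of 15.0 kcal/mol below the complex of the two partners, with 1.68 Å for C8-C5 (bond order 0.88), 2.32 Å for N1-C7 (0.49). The point at 49% of that stretch is not the path's end: its energy stands 92.4 kcal/mol above the minimum at the product end of the path. The calculation puts the whole step at a reaction energy of -107.4 kcal/mol in electronic energy between the minima at the two ends of the path at B3LYP-D3(BJ)/def2-SVP in the gas phase.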